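`COC(OC)[SiH2:8][CH2:3]/[CH:7]=[CH:9]/C`

Silicon moves from C3 to C9 in this drawing: what does the path look like, and how high does it climb?

Start with the groups in the drawing, `COC(OC)[SiH2:8][CH2:3]/[CH:7]=[CH:9]/C>>COC(OC)[SiH2:8][C@@H:9](C)[CH:7]=[CH2:3]`. On the left, Si8 carries two hydrogens and a carbon that bears two methoxy groups, and that substituent stays untouched on both sides of the arrow. Si8 is also bonded to C3, a methylene carbon. C3 is joined to C7, a carbon with one hydrogen, and C7 is double-bonded to C9, which bears one hydrogen and a methyl group. So the chain on silicon runs from the methylene through the double bond to the methyl-bearing carbon. On the right, Si8 sits on C9, which keeps its methyl group and its hydrogen, C7 keeps its hydrogen, and C3 is now the terminal methylene of the double bond. C9 now has four different groups, and the drawing gives it a definite configuration.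

The step drawn here, read from left to right, is a 1,3-silyl shift of an allylsilane.

Read across the arrow, the bond changes are these. Si8-C9 forms. Si8-C3 breaks. C7-C9 drops to a single bond, and C3-C7 rises to a double bond.

Those are the structures; the rest needs numbers, so two conventions come in here. Unless something else is named, an energy here is an electronic energy at B3LYP-D3(BJ)/def2-SVP in the gas phase, and a barrier is counted from the minimum at the reactant end of the path. Bond orders are Wiberg bond orders in the IAO basis and charges are IAO charges.

Along the path the bonds change in one stage. Now follow the path, and keep your eye on Si8 and on the two carbons C3 and C9. At 26% of the stretch of the path in which the bonds change the electronic energy at B3LYP-D3(BJ)/def2-SVP in the gas phase is 42.7 kcal/mol above the minimum at the reactant end of the path, with Si8-C9 at 2.55 Å (bond order 0.08), Si8-C3 at 2.06 Å (0.63).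

Where does the transition state lie? The transition state lies at 51% of the stretch of the path in which the bonds change. How high does the energy stand at that saddle point? The calculation gives a barrier in electronic energy above the minimum at the reactant end of the path at B3LYP-D3(BJ)/def2-SVP in the gas phase that comes to 53.4 kcal/mol. Beside it stands a barrier in electronic energy above the minimum at the reactant end of the path at ωB97M-V/def2-TZVP//B3LYP-D3(BJ)/def2-SVP in the gas phase that comes to 50.4 kcal/mol. How far have the bond changes come at that point? Judged by how far the bond changes have come at the transition state, 51% on average (under 40% early, over 60% late), the transition state is central; the per cent of the stretch says where it lies on the way, which is another measure.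

Stay with Si8-C9 and Si8-C3 once more. At 97% of the stretch of the path in which the bonds change the electronic energy at B3LYP-D3(BJ)/def2-SVP in the gas phase is 27.4 kcal/mol above the minimum at the reactant end of the path, with Si8-C9 at 1.94 Å (bond order 0.80), Si8-C3 at 2.78 Å (0.05). At 97% of that stretch the path is not yet at its end: the energy there lies 22.9 kcal/mol above the minimum at the product end of the path. The step comes with a 4.5 kcal/mol reaction energy in electronic energy between the minima at the two ends of the path at B3LYP-D3(BJ)/def2-SVP in the gas phase.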